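The bonds to be made in `N#C[C:9]#[N+:7][O-:4].CC(=O)/[CH:5]=[CH:3]/C(F)(F)F>>CC(=O)[C@@H:5]1[C:9](C#N)=[N:7][O:4][C@H:3]1C(F)(F)F` are C9-C5 and O4-C3, and no bond has to be broken outright. In the same step C9-N7 drops to a double bond and C5-C3 drops to a single bond. The partner on the left is an open chain: a cyano group on C9, a triple bond from C9 to N7, and a single bond from N7 to O4. N7 carries a formal positive charge and O4 a formal negative charge. C9 and O4 are the atoms that take new bonds, and N7 stands between them. The other partner is an alkene drawn trans: C5 carries an acetyl group, C3 carries a trifluoromethyl group, and a double bond joins C5 to C3. Each of these two carbons also bears one hydrogen. The product shows which atom goes where: C9 is joined to C5, the carbon with the acetyl group, and O4 is joined to C3, the carbon with the trifluoromethyl group. Counting round the drawn product gives a ring of five atoms: C5, C9, N7, O4 and C3. The ring holds one double bond, C9-N7, and the cyano group stands on C9 outside the ring. The acetyl group remains on C5 and the trifluoromethyl group remains on C3. The formal charges on N7 and O4 are absent from the product as drawn. C5 and C3 are both drawn as stereocentres. What does the step look like at its saddle point? The reacting atoms form a ring of five atoms there, and the carbonyl of the acetyl group is s-cis to the reacting C5-C3 double bond. How high does that saddle point stand?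

Energies are electronic, at B3LYP-D3(BJ)/def2-SVP; the barrier is counted from the complex of the two partners; each number in a solvent rests on single points at the gas-phase geometries and is set against the gas phase; 0.5 kcal/mol or less counts as about the same. For this step the calculation finds a barrier of 14.9 kcal/mol in the gas phase. For acetonitrile, the conductor-like model lowers the barrier by 0.5 kcal/mol; SMD lowers it by 0.5 kcal/mol: both count as about the same as in the gas phase. For toluene, the conductor-like model lowers the barrier by 0.2 kcal/mol; SMD raises it by 0.5 kcal/mol: both count as about the same as in the gas phase. In the conductor-like model the barrier comes out about the same in acetonitrile and in toluene: 0.3 kcal/mol apart. The charges are IAO charges. The labelled atoms are C9, N7 and O4 of the partner with the cyano group and C5 and C3 of the alkene, and at them C9-C5 and O4-C3 form, C9-N7 drops to a double bond and C5-C3 drops to a single bond. The labelled atoms bear 0.18 e less charge, whatever its sign, at the transition state than at the reactant end of the path. Of every 100 steps computed alike whose labelled atoms bear over 0.10 e less charge, signs aside, at the transition state, acetonitrile in the conductor-like model lowers the barrier in 31, leaves it about the same in 36 and raises it in 33: this step is one of the 36 with about the same barrier; in SMD acetonitrile leaves this step's barrier about the same.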